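What happens to the molecule in this step: `CO[C:11]1=[CH:2][C@@:5]2(C(F)(F)F)[C:6](=O)[O:7][C@@H:1]1[CH:8]=[CH:3]2>>O=[C:6]=[O:7].CO[c:11]1[cH:1][cH:8][cH:3][c:5](C(F)(F)F)[cH:2]1`?

Take the two carbons that each lose a bond. C5 carries a trifluoromethyl group and C1 carries a hydrogen, while C11, next to C1, carries a methoxy group. The partner of C5 is C6, a carbonyl carbon, and the partner of C1 is O7, the ring oxygen of a cyclic ester.

The step drawn here, read from left to right, is a retro-Diels-Alder loss of carbon dioxide from the bicyclic adduct of a 2-pyrone and an alkyne.

The reactant, `CO[C:11]1=[CH:2][C@:5]2(C(F)(F)F)[CH:3]=[CH:8][C@H:1]1[O:7][C:6]2=O`, has C5 and C1 as its two bridgeheads, joined by three bridges of two atoms each. C6 and O7 form the ester bridge, with C6 on C5 and O7 on C1. C3 and C8 form a carbon-carbon double bond, with C3 on C5 and C8 on C1. C2 and C11 form a second such double bond, with C2 on C5 and C11 on C1.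

Two molecules stand on the product side. One is carbon dioxide, `O=[C:6]=[O:7]`, made up of C6, O7 and the carbonyl oxygen of the ester. The other is `CO[c:11]1[cH:1][cH:8][cH:3][c:5](C(F)(F)F)[cH:2]1`, a benzene ring whose atoms, read round the ring, are C11, C1, C8, C3, C5 and C2, which places C2 between the carbons bearing the two groups.

C5-C6 and C1-O7 break. No new bond joins two atoms that were apart in the reactant. O7-C6, single in the reactant, rises to a double bond. C5-C3, C5-C2, C8-C1 and C1-C11, also single in the reactant, gain double-bond character as bonds of the benzene ring. C3-C8 and C2-C11, double in the reactant, are ring bonds of that same benzene ring in the product.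

Reaction energies are differences between the separate, relaxed molecules of the two sides; electronic energies in the gas phase are used throughout; the geometries come from B3LYP-D3(BJ)/def2-SVP and stay the same at both levels.

For this step the calculation gives a reaction energy of -48.5 kcal/mol at B3LYP-D3(BJ)/def2-SVP and of -55.1 kcal/mol at B3LYP-D3(BJ)/def2-TZVP: the reaction energy shifts by -6.6 kcal/mol.

In this class, with 367 steps counted, shifts run from -6.1 kcal/mol to -4.8 kcal/mol in eight cases of ten, with a median of -5.2 kcal/mol; among those counted, this step lies under that span.

With a further step of this class in hand, its reaction energy at B3LYP-D3(BJ)/def2-SVP less 5.2 kcal/mol stands for the one at B3LYP-D3(BJ)/def2-TZVP, usually to within 0.9 kcal/mol (how far the span above reaches from its median); the margin is on the shift between the two levels alone, not on how accurate either level is.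

On this step: -48.5 kcal/mol less 5.2 kcal/mol gives -53.7 kcal/mol, against -55.1 kcal/mol at B3LYP-D3(BJ)/def2-TZVP; the difference, 1.4 kcal/mol, is outside the margin.

How often such an estimate holds was counted on some computed cases of the class; for further cases it may hold less often.

On the same geometries the more reliable ωB97M-V/def2-TZVP gives this step a reaction energy of -44.6 kcal/mol.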